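Groups on the reacting atoms, straight from the drawing: `C/[CH:9]=[CH:2]\[CH:8]=[CH2:6].O=C[CH:5]=[CH2:1]>>C[C@@H:9]1[CH:2]=[CH:8][CH2:6][C@@H:5](C=O)[CH2:1]1`. The diene runs C9, C2, C8, C6, with a methyl group on its end carbon C9; its other end, C6, is a plain methylene. The dienophile carries a formyl group on C5, and its other alkene carbon, C1, is a plain methylene. Note for later: the transition state here is the endo one, and s-cis at the formyl group. Two bonds form: C6-C5 forms between the diene's methylene end and the formyl-bearing carbon, and C9-C1 forms between the methyl-bearing end and the dienophile's methylene. In the same step, C5-C1 drops to a single bond, C2-C9 and C6-C8 each drop to a single bond, and C8-C2 rises to a double bond. New in the product is a ring of six carbons, where C5 bears the formyl group, C9 bears the methyl group, and C1 is the ring methylene between them.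

We have computed 31 reactions of this reaction's class ourselves and counted them into a card (a summary in numbers, counted over reactions of one class); as drawn, each of them is a Diels-Alder reaction; these reactions all pair a 1-substituted open-chain diene with a monosubstituted alkene; the card takes, of each reaction, the path that puts the dienophile's carbonyl, cyano or nitro group on its double bond endo (under the diene, towards its two inner carbons) and places the carbon that bears it 1,3 to the diene's substituted carbon on the new ring. Measured from the separated molecules, every barrier here is an electronic energy at ωB97M-V/def2-TZVP//B3LYP-D3(BJ)/def2-SVP in the gas phase. Half of the card's barriers lie under 18.5 kcal/mol, half over it; the middle eight tenths reach from 14.6 kcal/mol to 22.4 kcal/mol. For a member left out, the estimate by the others' median lies 3.6 kcal/mol from its calculated barrier on the mean; it comes within two kcal/mol for 10% of the members. Left out in its turn, this reaction is given 17.6 kcal/mol. 21.6 kcal/mol is the barrier from this reaction's own calculation. Held against the range that eight in ten of the card's barriers fill, this barrier lies inside it. The estimate missed by 4.0 kcal/mol, too low; that is about as large as the card's mean error of 3.6 kcal/mol. Of the two forming bonds the card counts, in each reaction, the shorter and the longer; at the saddle point, the shorter forming bond (C9-C1 here) spans 2.06 Å to 2.15 Å over the card's middle eight tenths, is estimated at 2.11 Å and calculated at 2.06 Å; the longer forming bond (C6-C5 here) spans 2.33 Å to 2.52 Å over the card's middle eight tenths, is estimated at 2.42 Å and calculated at 2.55 Å.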